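How far along its path does the saddle point of this step lie, `CO[C:7](=O)[C@@:4]1(C)[CH:2]=[CH:3][CH:6]=[CH:9]1>>CO[C:7](=O)[C@@H:2]1[C:4](C)=[CH:9][CH:6]=[CH:3]1`, and does it go with the others of its class?

Let us start with the bonds that have to be made and broken: C7-C2 forms and C7-C4 breaks. No other bond is made or broken anywhere in this step. As drawn, from left to right, this step is a [1,5]-sigmatropic shift of an acyl group around a cyclopentadiene ring.

Now read the two structures atom by atom. Both molecules hold a five-membered carbon ring. In the reactant, C4 is the one ring atom that carries no hydrogen and has no ring double bond. It bears a methyl group and the ester group, and the ester group is attached through its carbonyl carbon, C7. C7 also bears a doubly bonded oxygen and a methoxy group, and it keeps both through the step. The other four ring atoms, C2, C3, C6 and C9, each carry one hydrogen. C2-C3 and C6-C9 are the double bonds of the reactant, and C3-C6 is the single bond between them.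

C4 has two ring neighbours, C2 and C9, and in the step as drawn C2 is the one that receives C7. The ester group therefore passes between two atoms that are directly joined in both structures. In the product, C2 carries its hydrogen, the ester group and the ring atoms C3 and C4, which makes four different groups, and the product is drawn with a defined configuration at that centre. C4 has given up the ester group and keeps its methyl group, so the methyl and ester groups now stand on neighbouring ring atoms.

The ring bonds change with this shift. C2-C3 drops to a single bond, and C6-C9 drops to a single bond. C4-C9 rises to a double bond, and C3-C6 rises to a double bond. The product thus holds two ring double bonds again, and C6-C9 is the single bond between them.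

At B3LYP-D3(BJ)/def2-SVP in the gas phase: electronic energies, counted from the minimum at the reactant end of the path; a bond's progress is the share made of its change in Wiberg bond order between the path's two ends. The barrier comes to 27.9 kcal/mol, the reaction energy to -3.6 kcal/mol. The saddle point in numbers: C7-C2 1.88 Å (bond order 0.43) and C7-C4 1.89 Å (bond order 0.44). At the saddle point the two forming and breaking bonds have come 50% of their way on the mean; its class, 97 steps computed alike, has a median of 50%, with eight of ten from 48% to 52%: this step lies inside that span. Halved at the median of their reaction energies, -1.7 kcal/mol, these steps show a median of 49% at the saddle points of the half with the lower reaction energies and of 50% in the other half: within a point of each other: in this class the two halves do not part; this step is of the half with the lower reaction energies. Its class beside two others computed alike, in the order of their median reaction energies; each gives that median and the median of how far the bonds have come at the saddle points: 168 steps of the kind a 1,3-dipolar cycloaddition of a nitrile ylide to an alkene: -61.8 kcal/mol, 23%; 56 steps of the kind a 1,3-shift of a silyl group from carbon to oxygen: -7.7 kcal/mol, 54%; this step's own class, 97 steps: -1.7 kcal/mol, 50%. Eight of ten or more of the steps of this step's class keep within 2 points of its median; allow for as much on a next step of the class. At the more reliable ωB97M-V/def2-TZVP the median reaction energy for the 1,3-dipolar cycloaddition of a nitrile ylide to an alkene would be about -70 kcal/mol in place of -61.8 kcal/mol.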